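`O=C(C(F)(F)F)[C:9]#[N+:5][S-:4].CO[C@H](C)[CH:7]=[O:1]`

On C9 sits a trifluoroacetyl group, a carbonyl carbon that bears a trifluoromethyl group. On C7 sit one hydrogen atom and a stereocentre carbon that bears a methoxy group, a methyl group and a hydrogen atom. The step with both partners is `O=C(C(F)(F)F)[C:9]#[N+:5][S-:4].CO[C@H](C)[CH:7]=[O:1]>>CO[C@H](C)[C@H:7]1[C:9](C(=O)C(F)(F)F)=[N:5][S:4][O:1]1`. As drawn, from left to right, this step is a 1,3-dipolar cycloaddition of a nitrile sulfide to a carbonyl group. This way round is one of two ways in which these two partners could add; calculation alone does not settle which way such partners take in an experiment.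

What bonding do the reacting atoms have on the left? In the nitrile sulfide, C9 is triple-bonded to N5. N5 carries a formal positive charge. S4 is bonded to N5 alone and carries a formal negative charge. The other molecule is an aldehyde, in which C7 is double-bonded to O1, and O1 has no other neighbour.

Which bonds are new on the right? C9-C7 forms, from the carbon end of the nitrile sulfide to the carbonyl carbon of the aldehyde. S4-O1 forms as well, from the sulfur end of the nitrile sulfide to the oxygen of the aldehyde.

Which bonds are gone? No drawn bond breaks outright. C7-O1 drops to a single bond. C9-N5, triple on the left, is drawn double on the right.

What ring results? It has five members: O1 is bonded to S4, S4 to N5, N5 to C9, C9 to C7, and C7 back to O1.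

What is new at the atoms of that ring? No formal charge stands on N5 or S4 in the product. C7 now has four different neighbours, O1, C9, a hydrogen atom and the side-chain carbon, and it is drawn as a second stereocentre with a defined configuration.

Electronic energies in the gas phase are used throughout; both levels are run on one set of geometries, from B3LYP-D3(BJ)/def2-SVP; reaction energies are differences between the separate, relaxed molecules of the two sides. The reaction energy of this step is -16.7 kcal/mol at B3LYP/def2-SVP, -25.2 kcal/mol at B3LYP-D3(BJ)/def2-SVP; that is a shift of -8.5 kcal/mol. Among the 63 steps counted for this class, the same change of level shifts the reaction energy by -7.3 kcal/mol in the median, by -9.4 kcal/mol to -5.6 kcal/mol in eight of ten; this step is not among those counted; it lies inside that span. As to a further step of the class, the reaction energy at B3LYP-D3(BJ)/def2-SVP is estimated as the one at B3LYP/def2-SVP less 7.3 kcal/mol, allowing 2.1 kcal/mol (how far the span above reaches from its median); that margin is on the change of level alone. For this step the rule yields -16.7 kcal/mol less 7.3 kcal/mol, that is -24.0 kcal/mol, where B3LYP-D3(BJ)/def2-SVP gives -25.2 kcal/mol; the difference, 1.2 kcal/mol, is inside the margin. This step's reaction energy is better taken from ωB97M-V/def2-TZVP, which on the same geometries gives -37.8 kcal/mol.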